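Let us start with what is drawn on the board. The reactant is `C=C(CC(C)O)C(N)=O`, with labels `C=C(C[CH:9]([OH:4])[CH3:5])[C:3](N)=[O:1]`. C9 is a secondary carbon that carries the hydroxyl oxygen O4 and the methyl carbon C5, and H5 is one of the hydrogens on that methyl group. A methylene group links C9 to a vinylic carbon that bears a terminal methylene, and that same vinylic carbon carries the amide carbon C3, with its amino group and the carbonyl oxygen O1.

The product is `[CH2:5]=[CH:9]CC(=C)[C:3](N)([OH:1])[OH:4]`. Reading one drawing against the other, C3-O4 forms and O1-H5 forms. C5-H5 breaks and C9-O4 breaks. C3-O1 drops to a single bond, and C9-C5 rises to a double bond. So C3 ends up tetrahedral with the amino group and two hydroxyl groups, and the chain ends in a terminal alkene. The reacting atoms form a ring of six atoms at the transition state.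

What would one say from the structures alone? The forecaster reasoned that the amide carbon should be a reluctant partner for O4, since the nitrogen lone pair was thought to feed the carbonyl already. It thought that cutting a secondary carbon-oxygen bond with a poor leaving group should be costly. The forecaster judged that the tetrahedral product should lie above the starting amide, so that the step should be a climb toward its end. From all this the forecaster expected a very high barrier. On the sequence, the forecaster pictured O4 leaning toward C3 and stretching its bond to C9, so that O1 would become more basic. Only then would H5 move from C5 to O1, in the forecaster's view. The forecaster expected C3-O4 to change ahead of O1-H5, in two stages through a single saddle. It also expected a late transition state, reached after much of the reorganisation.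

Now we walk the path. Two conventions go on the board: energies are given in electronic energy at B3LYP-D3(BJ)/def2-SVP in the gas phase, unless something else is named, and a barrier is counted from the minimum at the reactant end of the path, and bond orders are Wiberg bond orders in the IAO basis.

We look at the four bonds that form or break, near the start of the stretch. In the calculation, 2% into the stretch of the path in which the bonds change, the electronic energy at B3LYP-D3(BJ)/def2-SVP in the gas phase stands at 21.7 kcal/mol above the minimum at the reactant end of the path; C3-O4 is 2.29 Å long (bond order 0.06), O1-H5 is 1.90 Å long (0.04), C5-H5 is 1.09 Å long (0.91), C9-O4 is 1.45 Å long (0.94).

Next we ask how high the top is. The path's own summit corresponds to a barrier in electronic energy above the minimum at the reactant end of the path at B3LYP-D3(BJ)/def2-SVP in the gas phase that comes to 75.0 kcal/mol. A single-point check on the same geometries yields a barrier in electronic energy above the minimum at the reactant end of the path at ωB97M-V/def2-TZVP//B3LYP-D3(BJ)/def2-SVP in the gas phase that comes to 76.1 kcal/mol. On the height, the blind forecast of 58.0 kcal/mol for the barrier in electronic energy above the minimum at the reactant end of the path at B3LYP-D3(BJ)/def2-SVP in the gas phase came out 17.0 kcal/mol too low.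

Where on the stretch does that summit sit? The transition state lies at 56% of the stretch of the path in which the bonds change. As for its position, the blind forecast that the transition state would be late does not hold: judged by how far the bond changes have come, the transition state is central.

Let us now look at the same four bonds on the product side of the summit, and at where H5 and O4 stand. Here 76% into the stretch of the path in which the bonds change, the electronic energy at B3LYP-D3(BJ)/def2-SVP in the gas phase stands at 62.2 kcal/mol above the minimum at the reactant end of the path; C3-O4 is 1.70 Å long (bond order 0.66), O1-H5 is 0.98 Å long (0.73), C5-H5 is 1.77 Å long (0.10), C9-O4 is 2.06 Å long (0.17).

Do the bonds change one after the other? For the two forming bonds, C3-O4 reaches half of its change at 59% of the stretch of the path in which the bonds change, and O1-H5 reaches half of its change at 55% of that stretch. For the two breaking bonds, C5-H5 reaches half of its change at 53% of that stretch, and C9-O4 reaches half of its change at 55% of that stretch. Turning to the sequence: the blind forecast that C3-O4 would change before O1-H5 along the path stays open: the calculation does not settle it. The forecast that the path would run in two stages does not hold: the path runs in one stage.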